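A: The forecaster could see the structures, the bonds that change, the level and the medium, and it could see no number of the calculation. The reaction as drawn is `C=[C:1]=[CH:4][C:8](=O)[CH:2]=O>>C=[C:1]([CH:2]=O)[CH:4]=[C:8]=O`.

B: What can be read off that drawing?

A: C2, the formyl carbon, sits on C8, the ketone carbon. C8 is joined to C4, and C4 is double-bonded to C1, the central carbon of the allene. C2-C1 forms and C8-C2 breaks, so the formyl group moves from C8 to C1. C8-C4 rises to a double bond and C4-C1 drops to a single bond. The ketene of the product spans C4 and C8. At the transition state C1, C4, C8 and C2 form a ring of four atoms.

B: How did the forecaster judge the difficulty of that?

A: The forecaster reasoned that a four-centre shift is demanding because the migrating carbon must span both ends at once in a geometry poor for overlap. It thought the carbonyl pi system of the formyl group could take up electron density during the passage. It also reasoned that the developing ketene should stabilise the side being left. Even so, the forecaster expected a demanding climb.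

B: And the look of the transition state?

A: The forecaster assumed that trading an allene and a ketone for an alkene and a ketene would be close to thermoneutral. It concluded that the transition state should sit roughly midway and be central in character. The forecaster expected C2-C1 to be long but well engaged. It expected C8-C2 to be stretched to nearly the same length and slightly shorter.

B: How high is the climb in the calculation?

A: Throughout, barriers are counted from the minimum at the reactant end of the path; unless something else is named they are given in electronic energy, in the gas phase, at ωB97M-V/def2-TZVP//B3LYP-D3(BJ)/def2-SVP. The calculation gives a barrier in electronic energy above the minimum at the reactant end of the path at ωB97M-V/def2-TZVP//B3LYP-D3(BJ)/def2-SVP in the gas phase that comes to 58.2 kcal/mol. The blind forecast of 36.0 kcal/mol for the barrier in electronic energy above the minimum at the reactant end of the path at ωB97M-V/def2-TZVP//B3LYP-D3(BJ)/def2-SVP in the gas phase was 22.2 kcal/mol too low.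

B: How do the two ends of the path compare?

A: Between them stands a reaction energy of -20.2 kcal/mol in electronic energy between the minima at the two ends of the path at ωB97M-V/def2-TZVP//B3LYP-D3(BJ)/def2-SVP in the gas phase. At this level the reaction runs further downhill than the forecaster's guess of close to thermoneutral.

B: Now the geometry. What are the bonds at their own ends of the path?

A: The reactant has C8-C2 at 1.54 Å at the reactant end of the path, and the product has C2-C1 at 1.48 Å at the product end of the path.

B: And at the saddle point?

A: The new bond stands with C2-C1 at 1.83 Å at the transition state. The forecast of 2.10 Å for C2-C1 was 0.27 Å too long. The bond being broken stands with C8-C2 at 1.85 Å. The forecast of 1.98 Å for C8-C2 was 0.13 Å too long, which counts as a hit.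

B: How far has each bond come, and what do the charges do?

A: Here by bond order is meant the Wiberg bond order in the IAO basis, by charge the IAO charge, at B3LYP-D3(BJ)/def2-SVP. The reactant shows C2 with a charge of 0.22 e at the reactant end of the path and C8 with a charge of 0.31 e. The transition state shows C2 with a charge of 0.14 e at the transition state and C8 with a charge of 0.37 e. Its two bonds to the migrating carbon are C2-C1 with a bond order of 0.52 and C8-C2 with a bond order of 0.49. The backbone has C8-C4 with a bond order of 1.23 and C4-C1 with a bond order of 1.53. C2-C1 has made 50% of its change in bond order, and C8-C2 has made 47% of its change in bond order. On average the two forming and breaking bonds stand at 48% of their change in bond order. Along the path the bonds change in one stage. The blind forecast that the transition state would be central holds: the transition state is central.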